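`[C-:7]#[O+:2].CN(O)C(=O)[CH:9]=[CH2:3]`

On seeing the two structures, the forecaster pictured a very reluctant singlet carbene: C7 of carbon monoxide would add across the double bond between C3 and C9 and close a ring. It reasoned that the carbonyl group on C9 should withdraw electron density from that double bond and make C3 the electrophilic end. The forecaster expected the filled lone pair on C7 to reach for C3 ahead of C9. The forecaster argued that the amide carbon could stabilise negative charge at C9 in such an approach. It expected a decidedly unsymmetrical transition state with the C3-C7 distance well on the way to a bond and the C9-C7 distance still long. Carbon monoxide was thought to be a very poor carbene with a low lone pair and a high acceptor orbital. It reasoned that the interaction should be weak and that both molecules would need considerable distortion. The forecaster concluded that these two things should set the height of the barrier even for an activated alkene. The forecaster argued that trading a strong triple bond and a pi bond for a ring and two new sigma bonds should come out close to thermoneutral. It pictured C3-C7 largely formed at the saddle point with C9-C7 hardly begun, and it concluded that the transition state should be central overall.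

The drawn structures fix the atoms involved. Partner A is `[C-:7]#[O+:2]`, which bears O2 and C7, and partner B is `[CH2:3]=[CH:9]C(=O)N(C)O`, which bears C3 and C9. C9 bears the amide carbonyl, whose nitrogen carries a methyl group and a hydroxyl group, and C3 is the terminal methylene. In the product, C7 is bonded to C9, C3 and O2. C9-C7 and C3-C7 form, C9-C3 drops to a single bond, and C7-O2 drops to a double bond. The saddle point has a single imaginary frequency of 540i cm-1, and along the path the bonds change in one stage.

The geometry comes before the energies. The optimised structure of the saddle point has C9-C7 at 1.47 Å at the transition state; the forecast of 2.45 Å for C9-C7 was 0.98 Å too long. For the other forming bond, the calculation places C3-C7 at 2.14 Å; the forecast of 1.95 Å for C3-C7 was 0.19 Å too short. The end of the path on the product side has C9-C7 at 1.49 Å at the product end of the path and C3-C7 at 1.47 Å.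

Now the height of the climb. Energies are given in electronic energy at ωB97M-V/def2-TZVP//B3LYP-D3(BJ)/def2-SVP in the gas phase, unless something else is named, and a barrier is counted from the complex of the two partners. On the geometries optimised at B3LYP-D3(BJ)/def2-SVP, the saddle point's and those of the minima on both sides, the barrier in electronic energy above the complex of the two partners in the gas phase comes to 48.9 kcal/mol at B3LYP-D3(BJ)/def2-SVP, 56.2 kcal/mol at M06-2X/def2-TZVP and 57.2 kcal/mol at ωB97M-V/def2-TZVP. The blind forecast of 30.0 kcal/mol for the barrier in electronic energy above the complex of the two partners at ωB97M-V/def2-TZVP//B3LYP-D3(BJ)/def2-SVP in the gas phase was 27.2 kcal/mol too low. Between the two ends of the path lies a reaction energy of 15.0 kcal/mol in electronic energy between the minima at the two ends of the path at ωB97M-V/def2-TZVP//B3LYP-D3(BJ)/def2-SVP in the gas phase. At this level, the reaction is more uphill than the forecaster's guess of close to thermoneutral.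

What goes into the saddle point can be divided by molecule. The electronic distortion energy of partner A at B3LYP-D3(BJ)/def2-SVP in the gas phase, 1.6 kcal/mol, is smaller than that of partner B, 25.9 kcal/mol. Added to this distortion is an electronic interaction energy of 23.0 kcal/mol between the two distorted partners at the transition state at B3LYP-D3(BJ)/def2-SVP in the gas phase. On the orbital side, the gap from the HOMO of partner B to the LUMO of partner A at B3LYP-D3(BJ)/def2-SVP, 5.9 eV, is smaller than the gap from the HOMO of partner A to the LUMO of partner B at B3LYP-D3(BJ)/def2-SVP, 9.2 eV.

Electronic structure comes next. Bond orders are Wiberg bond orders in the IAO basis and charges are IAO charges, at B3LYP-D3(BJ)/def2-SVP. At the saddle point, partner A has given up 0.12 e of charge at the transition state and partner B has taken up 0.12 e of charge at the transition state. The two forming bonds carry a bond order of 1.01 for C9-C7 at the transition state and a bond order of 0.57 for C3-C7. In the motion across the saddle point, C9-C7 makes up 13% of the stretching of the two forming bonds in the imaginary mode and C3-C7 makes up 87% of the stretching of the two forming bonds in the imaginary mode. Measured against the product, C9-C7 has covered 109% of the way to its product bond order at the transition state and C3-C7 has covered 58% of the way to its product bond order. On average the two forming bonds stand at 84% of their change in bond order. The blind forecast that the transition state would be central does not hold: the transition state is late.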